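In `COB(OC)[C@@H]1C[C@@H:1]2[CH:2]=[CH:6][C@H:8]1[N:3]=[N:4]2>>COB(OC)[C@@H]1C[CH:1]=[CH:2][CH:6]=[CH:8]1.[N:4]#[N:3]`, the reacting carbons C1 and C8 each carry one hydrogen; C8 stands next to the ring carbon that bears the dimethoxyboryl group, and C1 stands next to a methylene carbon. The step drawn here, read from left to right, is a retro-Diels-Alder loss of dinitrogen from the bicyclic adduct of an azine and an alkene.

What is the molecule on the left? It is a bicycle with two bridgehead carbons, C1 and C8, joined by three bridges of two atoms each. One bridge is the doubly bonded pair N3 and N4, with N4 on C1 and N3 on C8. The second is the doubly bonded pair C2 and C6, with C2 on C1 and C6 on C8; each of these two carbons carries one hydrogen. The third is the methylene carbon and the boron-bearing carbon.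

What stands on the right? There are two molecules: dinitrogen, made of N3 and N4, and a six-membered carbon ring with two double bonds, its boron group on a saturated ring carbon.

Which bonds are new and which are gone? C1-N4 and N3-C8 break, and no pair of atoms unbonded on the left is bonded on the right. C1-C2 rises to a double bond, C8-C6 rises to a double bond, C6-C2 drops to a single bond, and N4-N3 rises to a triple bond.

One set of geometries, optimised at B3LYP-D3(BJ)/def2-SVP, serves both levels; a reaction energy is the difference between the separate, relaxed molecules of the two sides; electronic energies in the gas phase are used throughout. From M06-2X/def2-TZVP to ωB97M-V/def2-TZVP this step's reaction energy goes from -38.6 kcal/mol to -36.7 kcal/mol; the shift is +1.9 kcal/mol. Within the class, over 538 counted steps, the same change of level shifts the reaction energy by +2.1 kcal/mol in the median, by +1.8 kcal/mol to +2.5 kcal/mol in eight of ten; this step, one of those counted, lies inside that span. As to a further step of the class, the reaction energy at ωB97M-V/def2-TZVP is estimated as the one at M06-2X/def2-TZVP plus 2.1 kcal/mol, usually to within 0.4 kcal/mol, as far as that span reaches from the median; that margin is on the change of level alone. Applied to this step, the rule turns -38.6 kcal/mol into -36.5 kcal/mol (plus 2.1 kcal/mol); at ωB97M-V/def2-TZVP the calculation gives -36.7 kcal/mol; the difference, 0.2 kcal/mol, is inside the margin.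

How often such an estimate holds was counted on some computed cases of the class; for further cases it may hold less often.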